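`C#C[C@@H]1[NH:7][C@@H:5]1C`

The bonds to be made and broken, N7-H5 and C5-H5, stand in the reaction `C#C[C@@H]1[NH:7][C@@H:5]1C>>C#C[C@@H]1[NH2+:7][C-:5]1C`. The bonds that change in this step: a hydrogen-nitrogen bond forms and a carbon-hydrogen bond breaks; the members of its class, steps that start from one molecule, drawn from two public data sets and recomputed here, share this pattern. For the class it counts which bonds change and which of them share an atom, nothing else in the molecule; no member has more than 9 non-hydrogen atoms.

The reactant `C#C[C@@H]1[NH:7][C@@H:5]1C` is an aziridine, a three-membered ring of one nitrogen and two carbons. N7 is the ring nitrogen and carries one hydrogen. C5 is one of the ring carbons and carries a methyl group and H5. The third ring atom has no label; it carries one hydrogen and an ethynyl group, whose carbon-carbon triple bond ends in a terminal hydrogen. This carbon and C5 are both drawn with a defined configuration. C5 and N7 are direct neighbours in the ring, and H5 passes from the one atom to the other across that single ring bond. In the product `C#C[C@@H]1[NH2+:7][C-:5]1C`, N7 bears two hydrogens, the former H5 and its original one, and a formal positive charge. C5 now has three bonds, to N7, to the methyl group and to the unlabelled ring carbon; it bears a formal negative charge, and the drawing gives it no configuration. These opposite formal charges stand on adjacent ring atoms, and the product is neutral overall, as the reactant is.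

Both barriers are electronic energies in the gas phase, counted from the minimum at the reactant end of the path, on geometries from B3LYP-D3(BJ)/def2-SVP. From M06-2X/def2-TZVP to ωB97M-V/def2-TZVP this step's barrier goes from 71.0 kcal/mol to 68.5 kcal/mol: by -2.5 kcal/mol. That move has a median of -1.2 kcal/mol in its class (223 steps computed alike) and runs from -2.5 kcal/mol to 0.0 kcal/mol in eight of ten: this step lies at the lower edge of that span. Between M06-2X/def2-TZVP and ωB97M-V/def2-TZVP the class moves by -1.2 kcal/mol in the median, less than the scatter around it: what counts on a next step of this class computed alike is the allowance, 1.3 kcal/mol around the barrier at M06-2X/def2-TZVP with the median added: it held in eight of ten or more of these steps. Taken as it is, this step's barrier at M06-2X/def2-TZVP misses the one at ωB97M-V/def2-TZVP by 2.5 kcal/mol; with the median added the sum reads 69.8 kcal/mol and misses by 1.3 kcal/mol: within the allowance. This step is one of the 223 steps counted.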